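What exactly changes in this step, and what should I carry over to a further one?

Let us start from the drawing: `COC(=O)[CH:9]=[N+:3]=[N-:8].CS(=O)(=O)/[N:4]=[CH:1]/C>>COC(=O)[C@@H:9]1[N:3]=[N:8][N:4](S(C)(=O)=O)[C@H:1]1C`.

As drawn, from left to right, this step is a 1,3-dipolar cycloaddition of a diazo compound to an imine.

Take the left side, molecule by molecule. In the diazo compound, C9 carries one hydrogen and a methyl ester group. It is double-bonded to N3, which bears a formal positive charge and is double-bonded in turn to the terminal N8, which bears a formal negative charge. In the imine, C1 carries a methyl group and a hydrogen, and N4 carries a methanesulfonyl group through its sulfur atom.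

The right side is one molecule, a ring of five atoms in the order C9, N3, N8, N4, C1. Two new bonds join the partners: C9-C1 forms, and N8-N4 forms. C9-N3 drops to a single bond, and C1-N4 drops to a single bond. The product carries no formal charges. N4 now has three single bonds, to N8, to C1 and to sulfur. C9 and C1 are both stereocentres as drawn, C9 with its ester group and C1 with its methyl group.

Reaction energies are differences between the separate, relaxed molecules of the two sides; only the level of the energy changes: the geometries are those of B3LYP-D3(BJ)/def2-SVP; the comparison is of electronic energies in the gas phase.

For this step the calculation gives a reaction energy of -6.7 kcal/mol at B3LYP/def2-SVP and of -15.8 kcal/mol at B3LYP-D3(BJ)/def2-SVP: a shift of -9.1 kcal/mol.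

For this class (68 counted steps), the median shift is -7.8 kcal/mol and eight of ten fall between -9.2 kcal/mol and -6.0 kcal/mol; among those counted, this step lies inside that span.

For a further step in this class, the estimate of the reaction energy at B3LYP-D3(BJ)/def2-SVP is the value at B3LYP/def2-SVP less 7.8 kcal/mol, with a margin of 1.8 kcal/mol, as far as that span reaches from the median; the margin is on the shift between the two levels alone, not on how accurate either level is.

Applied to this step, the rule turns -6.7 kcal/mol into -14.5 kcal/mol (less 7.8 kcal/mol), where B3LYP-D3(BJ)/def2-SVP gives -15.8 kcal/mol; the difference, 1.3 kcal/mol, is inside the margin.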